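Start with what sits around the reacting carbons in `C(OC[CH:6]=[CH2:1])/[CH:8]=[CH:2]/[CH:3]=[CH2:9]`. C9, C3, C2 and C8 make up a chain of four carbons with two double bonds, and C9 is a bare methylene end. C8 carries a methylene group that leads to an ether oxygen. On the other side of that oxygen a second methylene group is attached to C6, and C6 is double-bonded to the terminal methylene carbon C1. Both reacting units therefore hang on one chain, three atoms apart. In the product `C1OC[C@H:6]2[C@H:8]1[CH:2]=[CH:3][CH2:9][CH2:1]2` C9-C1 forms and C8-C6 forms. C3-C2 rises to a double bond, while C9-C3, C2-C8 and C1-C6 each drop to a single bond. The product as drawn has a six-membered carbon ring sharing one edge with a five-membered ring that holds the oxygen. The path treated here is the trans one.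

The forecaster reasoned that neither unit carries a group that would help the cycloaddition along. It expected the electronic cost to be like that of the plain parent reaction without a tether. The forecaster argued that the starting chain would have to coil up and turn its four-carbon unit round, and that the trans arrangement would stretch the linker, so the climb should lie somewhat above the untethered case. For the energy released, the forecaster thought that trading two pi bonds for two sigma bonds should pay well, but it expected the trans ring junction to take some of that back.

A word on conventions: what follows is electronic energy at ωB97M-V/def2-TZVP on geometries from B3LYP-D3(BJ)/def2-SVP in the gas phase wherever nothing else is named, with each barrier counted from the reactant at its lowest located minimum. For the saddle point the calculation finds a 26.8 kcal/mol barrier in electronic energy above the reactant at its lowest located minimum at ωB97M-V/def2-TZVP//B3LYP-D3(BJ)/def2-SVP in the gas phase. The blind forecast of 28.0 kcal/mol for the barrier in electronic energy above the reactant at its lowest located minimum at ωB97M-V/def2-TZVP//B3LYP-D3(BJ)/def2-SVP in the gas phase came out 1.2 kcal/mol too high, which counts as a hit. On the energy difference between the two sides, the blind forecast of -34.0 kcal/mol for the reaction energy in electronic energy between the separate, relaxed molecules of the two sides at ωB97M-V/def2-TZVP//B3LYP-D3(BJ)/def2-SVP in the gas phase came out 2.7 kcal/mol too high.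

One saddle point can carry several such numbers. Next in line is the zero-point energy: going from electronic energy to electronic energy with zero-point energy at B3LYP-D3(BJ)/def2-SVP in the gas phase moves the barrier, counted from the reactant at its lowest located minimum, by 0.8 kcal/mol, which counts as about the same. The enthalpy of activation is the enthalpy difference between saddle point and reactant, thermal energy included. Here going from electronic energy to enthalpy at B3LYP-D3(BJ)/def2-SVP in the gas phase moves the barrier, counted from the reactant at its lowest located minimum, by 0.4 kcal/mol, which counts as about the same. For the free energy, going from electronic energy to free energy (harmonic, 1 atm) at B3LYP-D3(BJ)/def2-SVP in the gas phase raises the barrier, counted from the reactant at its lowest located minimum, by 3.2 kcal/mol. With the other treatment of the low modes, going from electronic energy to free energy (low modes after Grimme, 1 atm) at B3LYP-D3(BJ)/def2-SVP in the gas phase raises the barrier, counted from the reactant at its lowest located minimum, by 2.6 kcal/mol. At the other standard state the result is a 30.0 kcal/mol barrier in free energy (harmonic, 1 M) above the reactant at its lowest located minimum at ωB97M-V/def2-TZVP//B3LYP-D3(BJ)/def2-SVP in the gas phase.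

Now the same geometries at other levels: on the geometries optimised at B3LYP-D3(BJ)/def2-SVP, the saddle point's and those of the minima on both sides, the barrier in electronic energy above the reactant at its lowest located minimum in the gas phase comes to 22.9 kcal/mol at B3LYP-D3(BJ)/def2-SVP, 27.2 kcal/mol at B3LYP/6-31G(d), 20.5 kcal/mol at PBE0-D3(BJ)/def2-SVP, 27.0 kcal/mol at ωB97X-D/6-311+G(d,p) and 26.8 kcal/mol at ωB97M-V/def2-TZVP. As for the medium, going from the gas phase to the SMD (solvation model based on density) continuum model of toluene at B3LYP-D3(BJ)/def2-SVP, in electronic energy, moves the barrier, counted from the reactant at its lowest located minimum, by 0.0 kcal/mol, which counts as about the same, and going from the gas phase to the SMD (solvation model based on density) continuum model of acetonitrile at B3LYP-D3(BJ)/def2-SVP, in electronic energy, moves the barrier, counted from the reactant at its lowest located minimum, by 0.1 kcal/mol, which counts as about the same.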